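`C/[N:2]=[CH:8]/[O:7][c:3]1ccc(-c2ccc(Cl)cc2)cn1`

In the reactant, C8 carries one hydrogen, is double-bonded to N2 and is single-bonded to O7. N2 bears a methyl group. O7 links C8 to C3, a carbon of a pyridine ring that stands next to the ring nitrogen. The ring carbon para to C3 bears a chlorophenyl group. The step as drawn is `C/[N:2]=[CH:8]/[O:7][c:3]1ccc(-c2ccc(Cl)cc2)cn1>>C[N:2]([CH:8]=[O:7])[c:3]1ccc(-c2ccc(Cl)cc2)cn1`. As drawn, from left to right, this step is a Chapman rearrangement. C3-N2 forms and C3-O7 breaks, while the C8-N2 double bond drops to a single bond and O7-C8 rises to a double bond.

From these structures the forecaster reasoned that N2 would attack C3 as a nucleophile. The ring nitrogen and the chlorophenyl group were expected to draw electron density from C3 and to make that attack easier than on a plain benzene carbon. The forecaster argued that N2 would still have to reach C3 through a tight arrangement, but that the pyridine ring should bring the barrier down. N2 was expected to bond to C3 first, and C3-O7 would lengthen only then. The forecaster concluded that the path would run in two stages. The forecaster assumed that the step would release energy, so the transition state should not be late; it judged that the heavy reorganisation of the bonds would make the transition state central.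

For the numbers of the calculation, the level is B3LYP-D3(BJ)/def2-SVP in the gas phase, the energies are given in electronic energy and a barrier is counted from the minimum at the reactant end of the path, unless something else is named. By bond order is meant the Wiberg bond order in the IAO basis. C3-N2 and C3-O7 are the two bonds to look at along the path. 1% into the stretch of the path in which the bonds change, the electronic energy at B3LYP-D3(BJ)/def2-SVP in the gas phase stands at 18.5 kcal/mol above the minimum at the reactant end of the path; C3-N2 is 2.24 Å long (bond order 0.06), C3-O7 is 1.42 Å long (0.91).

Where does the transition state lie? The transition state is reached at 34% of the stretch of the path in which the bonds change. On its position, the blind forecast that the transition state would be central holds: early or late is judged here by the bond orders: on average the two forming and breaking bonds have come 44% of their way at the transition state (early under 40%, late over 60%), which makes it central; the place on the way, in per cent of the stretch, is a second measure.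

How high is the climb? The calculation gives a 40.0 kcal/mol barrier at ωB97M-V/def2-TZVP//B3LYP-D3(BJ)/def2-SVP in the gas phase, in electronic energy, above the minimum at the reactant end of the path. The path itself has a 38.4 kcal/mol barrier at B3LYP-D3(BJ)/def2-SVP in the gas phase, in electronic energy, above the minimum at the reactant end of the path. The blind forecast of 32.0 kcal/mol for the barrier in electronic energy above the minimum at the reactant end of the path at B3LYP-D3(BJ)/def2-SVP in the gas phase was 6.4 kcal/mol too low.

Do C3-N2 and C3-O7 change together or one after the other? C3-N2 reaches half of its change at 37% of the stretch of the path in which the bonds change, and C3-O7 reaches half of its change at 38% of that stretch. The blind forecast that C3-N2 would change before C3-O7 along the path does not hold: along the path C3-N2 and C3-O7 change together. The forecast that the path would run in two stages does not hold: the path runs in one stage.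

The same two bonds, C3-N2 and C3-O7, are the ones to look at next. 50% into the stretch of the path in which the bonds change, the electronic energy at B3LYP-D3(BJ)/def2-SVP in the gas phase stands at 29.1 kcal/mol above the minimum at the reactant end of the path; C3-N2 is 1.67 Å long (bond order 0.75), C3-O7 is 1.92 Å long (0.26). At 50% of that stretch the path is not yet at its end: the energy there lies 54.2 kcal/mol above the minimum at the product end of the path. The step has a -25.1 kcal/mol reaction energy at B3LYP-D3(BJ)/def2-SVP in the gas phase, in electronic energy, between the minima at the two ends of the path.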